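`COC/[CH:7]=[CH:9]/[CH:6]=[CH2:5].N#C/[CH:3]=[CH:2]/C#N`

Start with the bonds, and keep your eye on the labels. Two new bonds have to be made between the two molecules: C5-C3 forms, and C7-C2 forms. Nothing is broken outright. Inside the diene `COC/[CH:7]=[CH:9]/[CH:6]=[CH2:5]`, C5-C6 drops to a single bond and C9-C7 drops to a single bond, while C6-C9 rises to a double bond. In its partner `N#C/[CH:3]=[CH:2]/C#N`, which carries a cyano group on each of C3 and C2, C3-C2 drops to a single bond. What do you get? The product `COC[C@H:7]1[CH:9]=[CH:6][CH2:5][C@@H:3](C#N)[C@@H:2]1C#N`, a cyclohexene in which C7 bears the methoxymethyl group and sits next to C2.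

At the saddle point the reacting atoms C5, C6, C9, C7, C2 and C3 form a ring of six atoms. That saddle point and the minima on both sides of it were optimised at B3LYP-D3(BJ)/def2-SVP; every other level you will hear about is a single point on those structures.

Now you need an energy, and with it a convention: barriers are counted from the separated molecules; unless something else is named they are given in electronic energy, in the gas phase, at B3LYP-D3(BJ)/def2-SVP.

How high is the barrier, and how does its value differ once the level is exchanged? Those are the open questions. Take the shifts in turn, keeping to the geometry's own method while the basis set is swapped. With the Pople-type basis, in electronic energy in the gas phase, the change from B3LYP-D3(BJ)/def2-SVP to B3LYP-D3(BJ)/6-31G(d)//B3LYP-D3(BJ)/def2-SVP moves the barrier, counted from the separated molecules, by 0.8 kcal/mol, which counts as about the same. With the triple-zeta basis, in electronic energy in the gas phase, the change from B3LYP-D3(BJ)/def2-SVP to B3LYP-D3(BJ)/def2-TZVP//B3LYP-D3(BJ)/def2-SVP raises the barrier, counted from the separated molecules, by 3.5 kcal/mol.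

What about the remaining two levels? For one of them, in electronic energy in the gas phase, the change from B3LYP-D3(BJ)/def2-SVP to M06-2X/6-311+G(d,p)//B3LYP-D3(BJ)/def2-SVP raises the barrier, counted from the separated molecules, by 3.1 kcal/mol. For the other, in electronic energy in the gas phase, the change from B3LYP-D3(BJ)/def2-SVP to ωB97X-D/6-311+G(d,p)//B3LYP-D3(BJ)/def2-SVP raises the barrier, counted from the separated molecules, by 5.5 kcal/mol.

You have the differences; next come the barriers themselves, in the order just used: with the saddle point and the minima on both sides kept as optimised at B3LYP-D3(BJ)/def2-SVP, the barrier in electronic energy above the separated molecules in the gas phase comes to 7.2 kcal/mol at B3LYP-D3(BJ)/def2-SVP, 6.4 kcal/mol at B3LYP-D3(BJ)/6-31G(d), 10.7 kcal/mol at B3LYP-D3(BJ)/def2-TZVP, 10.3 kcal/mol at M06-2X/6-311+G(d,p) and 12.7 kcal/mol at ωB97X-D/6-311+G(d,p).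

And what does the step release? Here you can set two values side by side. The calculation gives a reaction energy in electronic energy between the separate, relaxed molecules of the two sides at B3LYP-D3(BJ)/def2-SVP in the gas phase that comes to -45.8 kcal/mol. The triple-zeta single points yield a reaction energy in electronic energy between the separate, relaxed molecules of the two sides at B3LYP-D3(BJ)/def2-TZVP//B3LYP-D3(BJ)/def2-SVP in the gas phase that comes to -38.5 kcal/mol. Outside that comparison, ωB97M-V/def2-TZVP, which benchmarks usually find more accurate, gives this step a barrier of 13.2 kcal/mol and a reaction energy of -49.4 kcal/mol on the same geometries.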